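Student: Which bonds have to be made and broken in `N[N:5]=[C:3]=O.N[CH:7]=[O:2]>>N[N:5]1[C:3](=O)[O:2][C@H:7]1N`, and what margin do I keep on a barrier like this one?

Tutor: The class of this step gathers steps that start from two molecules, drawn from a public data set and recomputed at one level, in each of which, as here, a carbon-nitrogen bond forms, a carbon-oxygen bond forms, a carbon-nitrogen double bond becomes a single bond and a carbon-oxygen double bond becomes a single bond. In the steps of one class the same bonds change and the same ones share an atom; the members have at most 9 non-hydrogen atoms.

N5-C7 and C3-O2 are the two bonds to make, and each joins an atom of one molecule to an atom of the other. Nothing has to be broken outright: N5-C3 drops to a single bond, and C7-O2 drops to a single bond. The molecule `N[N:5]=[C:3]=O` is an isocyanate: N5 carries an amino group and a double bond to C3, and C3 carries a second double bond to its terminal oxygen. The molecule `N[CH:7]=[O:2]` is formamide: C7 carries an amino group, one hydrogen and the double bond to O2. At the saddle point N5, C3, O2 and C7 form a ring of four atoms. What is new in the product `N[N:5]1[C:3](=O)[O:2][C@H:7]1N` is its ring: N5 now bears three single bonds, to its amino group, C3 and C7; O2 bridges C3 and C7; C3 is a carbonyl carbon bonded to N5 and O2; and C7, a stereocentre as drawn, bears its amino group and hydrogen with N5 and O2.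

B3LYP-D3(BJ)/def2-SVP, gas phase, for energies, geometries and harmonic frequencies alike; in this class two molecules meet at the saddle point, and both barriers count from the separated molecules. The energy that vibrations keep at absolute zero, the zero-point energy, differs between starting point and saddle point: that difference is added to the electronic barrier. For this step the calculation gives 17.0 kcal/mol in electronic energy and 19.1 kcal/mol with zero-point energy: its correction is +2.1 kcal/mol. In the 46 steps counted for this class the median correction is +1.6 kcal/mol, four in five from +0.9 kcal/mol to +2.3 kcal/mol; this step's correction lies inside that range. A margin of 0.7 kcal/mol around the electronic barrier plus 1.6 kcal/mol took in at least four in five of these steps: keep it for a further step. The rule's answer for this step is 18.6 kcal/mol, the calculated barrier 19.1 kcal/mol; they part by 0.5 kcal/mol: inside the margin.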